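How high is the barrier of the step `C/[N+:3]([CH2-:1])=[CH:8]\c1ccc([N+](=O)[O-])cc1.C[C:7]#[CH:4]>>C[N:3]1[CH2:1][C:7](C)=[CH:4][C@H:8]1c1ccc([N+](=O)[O-])cc1`, and what does its transition state look like? The forecaster could see these structures, the bonds that change, the level and the medium, and it could see no number of the calculation. As drawn, from left to right, this step is a 1,3-dipolar cycloaddition of an azomethine ylide to an alkyne. Partner A is `[CH2-:1]/[N+:3](C)=[CH:8]/c1ccc([N+](=O)[O-])cc1`, which bears C1, N3 and C8, and partner B is `[CH:4]#[C:7]C`, which bears C4 and C7.

Partner A carries a methyl group on N3, an unsubstituted methylene end at C1 and a para-nitrophenyl group on C8. As drawn, N3 bears the formal positive charge, C1 bears the formal negative charge, and C8 is joined to N3 by a double bond. Partner B is a terminal alkyne: C7 carries the methyl group and C4 carries the hydrogen. C8-C4 and C1-C7 form, and a ring of five atoms closes through N3, C1, C7, C4 and C8. C8-N3 drops to a single bond. C4-C7 is drawn triple in partner B and double in the product. The product keeps both methyl groups, and C8 keeps the aryl ring and becomes a stereocentre.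

The forecaster reasoned that the nitro group would stabilise partner A through the ring. It concluded that electron density would gather on C1, which would make C1 the more nucleophilic end, but this is probably mistaken, as the nitro group should draw density towards C8 and the ring. The forecaster expected C1-C7 to be shorter and more advanced than C8-C4 at the transition state. The forecaster reasoned that the step would release energy, and it concluded that the transition state should be early with long forming bonds. The forecaster judged partner B to be weakly activated. It argued that a stabilised ylide would face a higher barrier than an unstabilised one.

The optimised transition state has a single imaginary frequency of 376i cm-1, and the path has a single stage. How long are the two forming bonds at that point? At the methylene end the structure shows C1-C7 measuring 2.36 Å at the transition state. The forecast of 2.22 Å for C1-C7 turned out 0.14 Å too short, which counts as a hit. At the aryl-bearing end the saddle point has C8-C4 measuring 2.44 Å. The forecast of 2.42 Å for C8-C4 turned out 0.02 Å too short, which counts as a hit. The finished ring has C8-C4 measuring 1.51 Å at the product end of the path and C1-C7 measuring 1.51 Å.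

How far have the bonds come at the saddle point? The bond orders are of Wiberg's kind, in the IAO basis and the charges are IAO charges, at B3LYP-D3(BJ)/def2-SVP. The bond order of C8-C4 at the transition state, 0.22, and that of C1-C7, 0.25, are about the same. Among the bonds present from the start, the structure has a C8-N3 bond order of 1.25 at the transition state, a C1-N3 bond order of 1.34 and a C4-C7 bond order of 2.59. C8-C4 stands at 21% of its change in bond order, and C1-C7 stands at 25% of its change in bond order. On average the two forming bonds stand at 23% of their change in bond order. The blind forecast that the transition state would be early holds: the saddle point is early.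

Which way does charge move? Partner A has given up 0.09 e of charge at the transition state, and partner B has taken up 0.09 e of charge at the transition state. Of the two frontier orbital pairings, the gap from the HOMO of partner B to the LUMO of partner A at B3LYP-D3(BJ)/def2-SVP, 5.0 eV, is smaller than the gap from the HOMO of partner A to the LUMO of partner B at B3LYP-D3(BJ)/def2-SVP, 6.3 eV.

Now the energies. The setting, unless another is named: enthalpy, ωB97M-V/def2-TZVP//B3LYP-D3(BJ)/def2-SVP, the gas phase, with a barrier measured from the complex of the two partners. What does it cost to bend the partners into their saddle-point shapes? The electronic distortion energy of partner B at B3LYP-D3(BJ)/def2-SVP in the gas phase, 7.9 kcal/mol, is larger than that of partner A, 6.8 kcal/mol. Set against this stands an electronic interaction energy of -13.4 kcal/mol between the two distorted partners at the transition state at B3LYP-D3(BJ)/def2-SVP in the gas phase. Over the whole step the calculation gives a reaction energy of -77.0 kcal/mol between the minima at the two ends of the path, in enthalpy at ωB97M-V/def2-TZVP//B3LYP-D3(BJ)/def2-SVP in the gas phase.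

And how high is the barrier itself? One set of structures, the saddle point and the minima on both sides as optimised at B3LYP-D3(BJ)/def2-SVP, gives a barrier in enthalpy above the complex of the two partners in the gas phase of 6.7 kcal/mol at B3LYP-D3(BJ)/def2-SVP, 8.0 kcal/mol at B3LYP-D3(BJ)/def2-TZVP, 5.0 kcal/mol at PBE0-D3(BJ)/def2-SVP, 5.9 kcal/mol at PBE0-D3(BJ)/def2-TZVP and 7.0 kcal/mol at ωB97M-V/def2-TZVP. The blind forecast of 14.0 kcal/mol for the barrier in enthalpy above the complex of the two partners at ωB97M-V/def2-TZVP//B3LYP-D3(BJ)/def2-SVP in the gas phase turned out 7.0 kcal/mol too high.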